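`CN(C)C(=O)[C:7]1=[CH:6][C@@H:8](C)[O:4]1>>CN(C)C(=O)[C:7](/[CH:6]=[CH:8]/C)=[O:4]`

`C[C@@H:8]1[CH:6]=[C:7](Cl)[O:4]1>>C/[CH:8]=[CH:6]/[C:7](Cl)=[O:4]`

Each of the two reactions drawn here, read from left to right, is a four-electron ring opening of a 2H-oxete.

Same in both: the ring and the methyl group. Each reactant is a four-membered ring of one oxygen and three carbons, with one carbon-carbon double bond in the ring. Atom by atom: O4 is bonded to C7 and C8, C7 is double-bonded to C6, and C6 is bonded to C8, a stereocentre that carries the methyl group. O4-C8 breaks, and that opens the ring. No new bond links atoms that were apart. Along the chain, C7-C6 drops to a single bond, while O4-C7 and C6-C8 each rise to a double bond.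

The group that changes sits on C7: the dimethylcarbamoyl member has a dimethylcarbamoyl group there, joined through its carbonyl carbon, and the chloro member has a chlorine atom. C7 keeps its three neighbours and is bonded to O4, one end of the breaking bond, so the group stands on a reacting atom next to that bond.

Both products are open chains with C7 as a carbonyl carbon and a trans double bond between C6 and C8. The dimethylcarbamoyl member gives a ketone with the amide carbonyl beside it; the chloro member gives an acid chloride.

Both members' barriers are counted from the reactant at its lowest located minimum; the geometries come from B3LYP-D3(BJ)/def2-SVP for both levels; electronic energy and the gas phase apply to every barrier here; gaps of 1.0 kcal/mol or less are left uncalled.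

At M06-2X/def2-TZVP the calculation gives 28.1 kcal/mol for the dimethylcarbamoyl member and 25.2 kcal/mol for the chloro member: the chloro member has the lower barrier, by 2.9 kcal/mol.

At ωB97M-V/def2-TZVP one finds a barrier of 25.3 kcal/mol for the dimethylcarbamoyl member and of 22.3 kcal/mol for the chloro member; the gap is 3.0 kcal/mol, and the lower barrier is the chloro member's.

The change from M06-2X/def2-TZVP to ωB97M-V/def2-TZVP moves the dimethylcarbamoyl member's barrier by -2.8 kcal/mol and the chloro member's by -2.9 kcal/mol; the gap between the two, counted as the chloro member's barrier less the dimethylcarbamoyl member's, changes from -2.9 kcal/mol to -3.0 kcal/mol, by 0.1 kcal/mol.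

Among 368 counted pairs that 264 reactions of the class form, a barrier's move has a median size of 2.6 kcal/mol, a gap's move one of 0.2 kcal/mol, and eight of ten gaps move by no more than 0.4 kcal/mol; of the 296 pairs whose gap is called at M06-2X/def2-TZVP, the order at ωB97M-V/def2-TZVP is the same in 288, the reverse in none and too close to call in 8; the count takes in this pair too.

When a further pair of the class is taken up, take the gap at M06-2X/def2-TZVP as the estimate of the gap at ωB97M-V/def2-TZVP, usually to within 0.4 kcal/mol; against a gap's 0.2 kcal/mol, a barrier's own median move is 2.6 kcal/mol: twice as much or more; these numbers are on the change of level alone, not on how true either level is.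

This pair's own move of the gap, 0.1 kcal/mol, lies within the 0.4 kcal/mol that covers eight cases of ten; and the order stands: the lower barrier is the chloro member's at M06-2X/def2-TZVP and at ωB97M-V/def2-TZVP.

How often such an estimate holds was counted on some computed cases of the class; for further cases it may hold less often.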